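`N#CC[C@@H:6]1[CH2:8][C@H:2]2[CH:9]=[CH:1][C@@H:7]1[CH:4]=[CH:3]2>>N#CC[CH:6]=[CH2:8].[cH:2]1[cH:9][cH:1][cH:7][cH:4][cH:3]1`

`N#Cc1ccc([C@@H:6]2[CH2:8][C@H:2]3[CH:9]=[CH:1][C@@H:7]2[CH:4]=[CH:3]3)cc1>>N#Cc1ccc([CH:6]=[CH2:8])cc1.[cH:2]1[cH:9][cH:1][cH:7][cH:4][cH:3]1`

Each of the two reactions drawn here, read from left to right, is a retro-Diels-Alder loss of an alkene from a bicyclooctadiene to an arene.

The single change between the two structures is the group on C6: a cyanomethyl group in the cyanomethyl member, a 4-cyanophenyl group in the 4-cyanophenyl member. Apart from that group, each reactant is a bicyclic hydrocarbon with two bridgehead carbons, C2 and C7. Three bridges of two carbons run between them: the double bond between C9 and C1, the double bond between C3 and C4, and the saturated pair C8 and C6. C8 is a plain methylene carbon bonded to C2, and C6 is bonded to C7.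

In both reactions two bonds break, C2-C8 and C7-C6, and these are the bonds that tie the saturated bridge to the bridgeheads. No new bond joins atoms that were apart. C6-C8 rises to a double bond. The atoms C2, C9, C1, C7, C4 and C3 remain as a ring of six and leave as benzene.

C6 is itself a reacting atom, and the changed group sits directly on it. In the cyanomethyl member, a methylene carbon stands between C6 and the cyano group. In the 4-cyanophenyl member, C6 is bonded to a carbon of a benzene ring, and the cyano group stands on the ring carbon opposite. The second product in each case is the alkene C6-C8, a terminal alkene that keeps the group on C6.

At 1.0 kcal/mol or less a gap counts as too close to call; all barriers here are electronic energies from one level, B3LYP-D3(BJ)/def2-SVP; either member's barrier starts from the reactant at its lowest located minimum; the energies in both media rest on the geometries optimised in the gas phase.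

The cyanomethyl member comes to a barrier of 28.6 kcal/mol in the gas phase, the 4-cyanophenyl member to one of 22.6 kcal/mol: the 4-cyanophenyl member has the lower barrier, by 6.0 kcal/mol.

In a conductor-like polarizable continuum model of toluene the calculation gives 28.6 kcal/mol for the cyanomethyl member and 22.1 kcal/mol for the 4-cyanophenyl member: the two lie 6.5 kcal/mol apart, and the 4-cyanophenyl member has the lower barrier.

Between the gas phase and the conductor-like model of toluene the two barriers move by 0.0 kcal/mol (the cyanomethyl member) and -0.5 kcal/mol (the 4-cyanophenyl member); the 4-cyanophenyl member's barrier less the cyanomethyl member's makes a gap of -6.0 kcal/mol before the change and of -6.5 kcal/mol after, a move of 0.5 kcal/mol.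

For the 130 pairs counted in this class, which 110 reactions make up, barriers move by 0.3 kcal/mol in the median, gaps by 0.2 kcal/mol, each taken without its sign; in eight of ten pairs the gap moves by 0.5 kcal/mol at most; taken over the 61 pairs whose gap is called in the gas phase: the same order in the conductor-like model of toluene in 59, the other order in none, too close to call in 2; the class's count takes in this pair too.

With a further pair of the class in view, carry the gap over from the gas phase to the conductor-like model of toluene unchanged and allow 0.5 kcal/mol, which covers eight cases of ten; the barriers themselves move somewhat further: 0.3 kcal/mol in the median against 0.2 kcal/mol, less than twice as far; the 0.5 kcal/mol comes from the spread of the gaps' moves and says nothing of the error of the continuum model.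

Here the gap moves by 0.5 kcal/mol, which is within the allowance of 0.5 kcal/mol; and the order stands: the lower barrier is the 4-cyanophenyl member's in the gas phase and in the conductor-like model of toluene.

How often such an estimate holds was counted on some computed cases of the class; for further cases it may hold less often.

B3LYP-D3(BJ)/def2-SVP puts the gas-phase barriers too low: on the same geometries ωB97M-V/def2-TZVP gives 35.6 kcal/mol for the cyanomethyl member and 31.3 kcal/mol for the 4-cyanophenyl member.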